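`[CH:5]#[N+:4][NH-:1].CC[C:7](C)=[CH2:6]>>CC[C@:7]1(C)[CH:5]=[N:4][NH:1][CH2:6]1`

`[CH:5]#[N+:4][NH-:1].CCO[C:7](C)=[CH2:6]>>CCO[C@@:7]1(C)[CH:5]=[N:4][NH:1][CH2:6]1`

Taken from left to right as drawn, each of the two reactions is a 1,3-dipolar cycloaddition of a nitrile imine to an alkene.

The single change between the two structures is the group on C7: an ethyl group in the ethyl member and an ethoxy group, attached through its oxygen, in the ethoxy member. In each member the left-hand side holds two molecules: the nitrile imine, with the chain C5-N4-N1, and an alkene whose double bond joins the methylene end C6 to C7, which also bears a methyl group. The right-hand side holds one molecule, a five-membered ring of C5, N4, N1, C6 and C7. Two bonds are new there: C5-C7 forms and N1-C6 forms. C7-C6 drops to a single bond, and C5-N4, triple on the left-hand side, is double on the right-hand side. The formal charges on N4 and N1 are gone. The changed group sits on C7 on both sides, on an atom whose bonds change: an alkene carbon on the left-hand side, a ring carbon on the right-hand side.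

A reaction energy is, for both members, the difference between the separate, relaxed molecules of the two sides, left-hand side subtracted from right-hand side; structures are not part of the comparison: reactants and products are those optimised at B3LYP-D3(BJ)/def2-SVP for both levels; only the level changes; the reaction energies stay electronic and in the gas phase; two reaction energies within 1.0 kcal/mol of each other are too close to call; otherwise the more negative one is named as the lower. At B3LYP-D3(BJ)/def2-SVP, -60.4 kcal/mol is computed as the reaction energy of the ethyl member, -55.8 kcal/mol as that of the ethoxy member: the ethyl member is lower in reaction energy by 4.6 kcal/mol. At ωB97M-V/def2-TZVP the ethyl member shows a reaction energy of -65.6 kcal/mol, the ethoxy member one of -61.3 kcal/mol, so that the ethyl member lies 4.3 kcal/mol lower. The difference, the ethoxy member's reaction energy less the ethyl member's, is itself a reaction energy: that of a formal exchange, the ethoxy member's reaction run forwards and the ethyl member's run backwards. The ethyl member's reaction energy shifts by -5.2 kcal/mol between B3LYP-D3(BJ)/def2-SVP and ωB97M-V/def2-TZVP; the ethoxy member's shifts by -5.5 kcal/mol; the difference between the two changes by 0.3 kcal/mol, from +4.6 kcal/mol to +4.3 kcal/mol. The count for this class covers 178 pairs built from 213 reactions: one reaction energy shifts by 5.2 kcal/mol and a pair's difference by 0.6 kcal/mol (median sizes); in eight pairs out of ten the difference changes by 1.0 kcal/mol at most; ranking is possible at B3LYP-D3(BJ)/def2-SVP for 123 pairs: at ωB97M-V/def2-TZVP the ranking comes out the same in 103, opposite in 3, too close to call in 17; the pairs counted for the class include this pair. For one more pair from the class, no correction is applied: the difference at B3LYP-D3(BJ)/def2-SVP is taken over at ωB97M-V/def2-TZVP, and eight times out of ten that misses by 1.0 kcal/mol or less; the ranking is kept in 103 of 123 ranked pairs; a difference changes by 0.6 kcal/mol in the median, a reaction energy on its own shifts by 5.2 kcal/mol: at least twice as much; the 1.0 kcal/mol reflects how the differences scatter, not how accurate either level is. For this pair the rule is off by 0.3 kcal/mol, a miss within the 1.0 kcal/mol that covers eight pairs in ten; the ethyl member stays the lower member, at B3LYP-D3(BJ)/def2-SVP and at ωB97M-V/def2-TZVP.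

How often such an estimate holds was counted on some computed cases of the class; for further cases it may hold less often.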